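`C[C:6]1=[C:7](c2ccncc2)[CH2:5][O:3][S@:2](=O)[CH2:9]1`

I start with the ring: S2, O3, C5, C7, C6 and C9, six atoms in a closed loop. C6 bears a methyl group, C7 a pyridine ring, and S2 a second oxygen. The step as drawn is `C[C:6]1=[C:7](c2ccncc2)[CH2:5][O:3][S@:2](=O)[CH2:9]1>>C[C:6]([C:7](c1ccncc1)=[CH2:5])=[CH2:9].O=[S:2]=[O:3]`. I read the bonds off both sides. Two bonds break: C9-S2 and C5-O3. C6-C7 drops to a single bond. C9-C6 rises to a double bond. C7-C5 rises to a double bond. O3-S2 rises to a double bond. One ring goes in, and two molecules come out.

The step drawn here, read from left to right, is a retro-hetero-Diels-Alder loss of sulfur dioxide from a sultine to a diene.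

Now I list what is open. How high is the climb to the saddle point? Does that figure move with the kind of energy? From which zero do I count it?

I fix the convention before any figure: energies are given in electronic energy at ωB97M-V/def2-TZVP//B3LYP-D3(BJ)/def2-SVP in the gas phase and a barrier is counted from the reactant at its lowest located minimum, unless something else is named. This step's numbers are for its exo transition state, which lies above the endo one. My starting figure for this saddle point is a 26.4 kcal/mol barrier at ωB97M-V/def2-TZVP//B3LYP-D3(BJ)/def2-SVP in the gas phase, in electronic energy, above the reactant at its lowest located minimum.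

I go through the kinds of energy one at a time. Zero-point energy comes on board, and I write down a 24.6 kcal/mol barrier at ωB97M-V/def2-TZVP//B3LYP-D3(BJ)/def2-SVP in the gas phase, in electronic energy with zero-point energy, above the reactant at its lowest located minimum. For enthalpy, the calculation has a 24.7 kcal/mol barrier at ωB97M-V/def2-TZVP//B3LYP-D3(BJ)/def2-SVP in the gas phase, in enthalpy, above the reactant at its lowest located minimum.

Next comes free energy. The free energy of activation is the free energy of the saddle point minus that of the reactant. The harmonic treatment gives a 24.7 kcal/mol barrier at ωB97M-V/def2-TZVP//B3LYP-D3(BJ)/def2-SVP in the gas phase, in free energy (harmonic, 1 atm), above the reactant at its lowest located minimum. I change the treatment of the low modes and note a 24.5 kcal/mol barrier at ωB97M-V/def2-TZVP//B3LYP-D3(BJ)/def2-SVP in the gas phase, in free energy (low modes after Grimme, 1 atm), above the reactant at its lowest located minimum. I change the standard state as well and arrive at a 24.5 kcal/mol barrier at ωB97M-V/def2-TZVP//B3LYP-D3(BJ)/def2-SVP in the gas phase, in free energy (low modes after Grimme, 1 M), above the reactant at its lowest located minimum. I also record the shift at the geometry level: going from electronic energy to free energy (low modes after Grimme, 1 atm) at B3LYP-D3(BJ)/def2-SVP in the gas phase lowers the barrier, counted from the reactant at its lowest located minimum, by 1.9 kcal/mol.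

That settles the kinds, so I turn to the zero. One molecule enters the step, so I have no pair of partners to separate. The path does have a minimum of its own at the reactant end. Counted from that point, I get a 24.8 kcal/mol barrier at ωB97M-V/def2-TZVP//B3LYP-D3(BJ)/def2-SVP in the gas phase, in electronic energy, above the minimum at the reactant end of the path.

Where does the step lead? The two products stand at the far end of the path.

The step has a reaction energy of 6.7 kcal/mol at B3LYP-D3(BJ)/def2-SVP in the gas phase, in electronic energy, between the minima at the two ends of the path.

The step shows a reaction energy of 4.0 kcal/mol at ωB97M-V/def2-TZVP//B3LYP-D3(BJ)/def2-SVP in the gas phase, in electronic energy, between the minima at the two ends of the path.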